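The frontier orbital energies of the two molecules stand at the head of this case, and for that the molecules need naming: partner A is `CCC/[C:3](C)=[S+:6]/[O-:7]`, which bears C3, S6 and O7, and partner B is `[CH:5]#[C:1]CC(F)F`, which bears C1 and C5. For partner A the calculation places the HOMO of partner A at -6.3 eV at B3LYP-D3(BJ)/def2-SVP and the LUMO of partner A at -1.7 eV at B3LYP-D3(BJ)/def2-SVP. Partner B has the HOMO of partner B at -7.8 eV at B3LYP-D3(BJ)/def2-SVP and the LUMO of partner B at 0.7 eV at B3LYP-D3(BJ)/def2-SVP. The occupied orbital of each molecule can face the empty orbital of the other, and which of these two pairings has the narrower gap? In the calculation, the gap from the HOMO of partner B to the LUMO of partner A at B3LYP-D3(BJ)/def2-SVP, 6.1 eV, is smaller than the gap from the HOMO of partner A to the LUMO of partner B at B3LYP-D3(BJ)/def2-SVP, 7.0 eV.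

The reaction as drawn is `CCC/[C:3](C)=[S+:6]/[O-:7].FC(F)C[C:1]#[CH:5]>>CCC[C@:3]1(C)[S:6][O:7][C:1](CC(F)F)=[CH:5]1`. As drawn, from left to right, this step is a 1,3-dipolar cycloaddition of a sulfine (a thiocarbonyl oxide) to an alkyne. This sulfine has two forms, and this step starts from the one with the larger group on carbon across from the oxygen; its barrier and reaction energy count from that form alone.

Read from the structures, two bonds form: C3-C5 and O7-C1. C3 carries a methyl group and a propyl group and is doubly bonded to S6 in partner A. In the product, C3-S6 drops to a single bond. C5 is the alkyne carbon that bears a hydrogen, and C1 carries the difluoroethyl group. C5-C1 is drawn triple in partner B and double in the product. The product is a five-membered ring with sulfur and oxygen as neighbours. What is open is this: how far apart do the reacting atoms stand at the saddle point, how far has each bond come there, and which partner gives electrons?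

The path runs in one stage, and its saddle point has a single imaginary frequency of 429i cm-1. The optimised structure there has 2.13 Å for C3-C5 and 2.28 Å for O7-C1 at the transition state. The new bonds end at C3-C5 at 1.51 Å at the product end of the path and O7-C1 at 1.36 Å.

For the bond changes, charges are IAO charges and bond orders are Wiberg bond orders in the IAO basis, at B3LYP-D3(BJ)/def2-SVP. At the saddle point, the bond order of O7-C1 at the transition state, 0.25, is smaller than that of C3-C5, 0.38. C3-C5 has covered 38% of the way to its product bond order at the transition state, and O7-C1 has covered 24% of the way to its product bond order. The other bonds of the ring stand at a bond order of 1.27 for C3-S6, a bond order of 2.47 for C5-C1 and a bond order of 1.13 for S6-O7. As for the sequence, along the path C3-C5 changes before O7-C1. Where does the saddle point lie between the two ends? The saddle point is early.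

Which partner gives electrons on the way there? Partner B has given up 0.04 e of charge at the transition state, and partner A has taken up 0.04 e of charge at the transition state.

How high is the climb? For the energies, the level is PBE0-D3(BJ)/def2-SVP//B3LYP-D3(BJ)/def2-SVP in the gas phase, the energies are given in electronic energy and a barrier is counted from the complex of the two partners, unless something else is named. The calculation puts the step at a barrier of 19.1 kcal/mol above the complex of the two partners, in electronic energy at PBE0-D3(BJ)/def2-SVP//B3LYP-D3(BJ)/def2-SVP in the gas phase. Where does the step end? Its end comes at a reaction energy of -60.3 kcal/mol between the minima at the two ends of the path, in electronic energy at PBE0-D3(BJ)/def2-SVP//B3LYP-D3(BJ)/def2-SVP in the gas phase. A basis as small as def2-SVP describes oxidised sulfur poorly. On the same geometries the more reliable ωB97M-V/def2-TZVP gives this step a barrier of 26.7 kcal/mol and a reaction energy of -45.3 kcal/mol.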